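Let us read the board: `[CH2:3]=[NH+:5][CH2-:2].C[C:4]#[C:7]c1c(F)c(F)c(F)c(F)c1F>>C[C:4]1=[C:7](c2c(F)c(F)c(F)c(F)c2F)[CH2:2][NH:5][CH2:3]1`. C7 and C4 are the two carbons of the triple bond. C4 carries a methyl group and C7 carries an aryl ring. The other partner, `[CH2:3]=[NH+:5][CH2-:2]`, brings two methylene ends, C3 and C2, one on either side of N5. Two new bonds, C3-C4 and C2-C7, close a ring of five atoms in `C[C:4]1=[C:7](c2c(F)c(F)c(F)c(F)c2F)[CH2:2][NH:5][CH2:3]1`. We change one thing only, the aryl ring on C7, and that ring sits directly on an atom that gains a bond. The pentafluorophenyl member starts from `CC#Cc1c(F)c(F)c(F)c(F)c1F`, and the 2-fluorophenyl member starts from `CC#Cc1ccccc1F`.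

What might we read into those two rings before any calculation? The forecaster reasoned that the filled orbital of the nitrogen partner would interact with the empty orbital of the triple bond. The forecaster argued that a lower empty orbital would mean a lower barrier. It reasoned that five fluorines would pull density inductively and lower that orbital noticeably. It reasoned that a single fluorine would activate the triple bond only modestly. The forecaster judged that the two fluorines beside the triple bond would blunt this gain only slightly. The forecaster expected the pentafluorophenyl member to have the lower barrier and guessed the size of the gap.

The level is ωB97M-V/def2-TZVP//B3LYP-D3(BJ)/def2-SVP in the gas phase, the energies are given in electronic energy and a barrier is counted from the complex of the two partners, unless something else is named. Now the two barriers. The blind forecast that the pentafluorophenyl member would have the lower barrier holds: the barrier in electronic energy above the complex of the two partners at ωB97M-V/def2-TZVP//B3LYP-D3(BJ)/def2-SVP in the gas phase for the pentafluorophenyl member, 4.3 kcal/mol, is lower than that for the 2-fluorophenyl member, 9.1 kcal/mol. In the calculation, the barrier in electronic energy above the complex of the two partners at ωB97M-V/def2-TZVP//B3LYP-D3(BJ)/def2-SVP in the gas phase of the 2-fluorophenyl member lies 4.8 kcal/mol above that of the pentafluorophenyl member. As for the size of that gap, the blind forecast of 3.0 kcal/mol for the gap by which the pentafluorophenyl member would lie below the other, both barriers taken in electronic energy above the complex of the two partners at ωB97M-V/def2-TZVP//B3LYP-D3(BJ)/def2-SVP in the gas phase, came out 1.8 kcal/mol too small, which counts as a hit.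

Now we look at each saddle point, bond by bond. The ring that we changed stands on C7. The next bond to ask about is C2-C7. In the optimised structures, C2-C7 at the transition state of the pentafluorophenyl member, 2.64 Å, is longer than that bond at the transition state of the 2-fluorophenyl member, 2.59 Å. Each member also has its two forming bonds to set beside each other. C3-C4 at the transition state of the pentafluorophenyl member, 2.42 Å, is shorter than C2-C7, 2.64 Å, and C3-C4 at the transition state of the 2-fluorophenyl member, 2.41 Å, is shorter than C2-C7, 2.59 Å. Then we go to C3-C4, the bond at the methyl end, and to the charges. The charges are IAO charges and the bond orders are of Wiberg's kind, in the IAO basis, at B3LYP-D3(BJ)/def2-SVP. The two members are about the same in the C3-C4 distance, the charge on C3, the charge on C2 and the charge on C7, all at the transition state. That leaves C4, the carbon with the methyl group, where the charge on C4 at the transition state of the 2-fluorophenyl member, -0.05 e, is more negative than that at the transition state of the pentafluorophenyl member, -0.02 e. Along the path, the transition state is early in both members.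

Where does the step end? Both members end at their five-membered rings, and the reaction energy in electronic energy between the minima at the two ends of the path at ωB97M-V/def2-TZVP//B3LYP-D3(BJ)/def2-SVP in the gas phase for the pentafluorophenyl member, -83.1 kcal/mol, is lower than that for the 2-fluorophenyl member, -78.4 kcal/mol. We also write up a second pair of barriers. The pentafluorophenyl member has a 3.1 kcal/mol barrier in electronic energy above the complex of the two partners at B3LYP-D3(BJ)/def2-SVP in the gas phase for the pentafluorophenyl member. The 2-fluorophenyl member has an 8.9 kcal/mol barrier in electronic energy above the complex of the two partners at B3LYP-D3(BJ)/def2-SVP in the gas phase for the 2-fluorophenyl member.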